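Notes on one change. The dipole `[CH2-:7]/[N+:8](C)=[CH:3]/C(C)=O` carries an acetyl group on C3, a methyl group on N8, and only hydrogens on C7. In the methoxycarbonyloxy member its partner is `[CH2:5]=[CH:1]OC(=O)OC`: the methoxycarbonyloxy group stands on C1 through its oxygen, and C5 is a plain methylene end. The methyl member has `[CH2:5]=[CH:1]C` instead, with a methyl group on C1 and the same methylene end at C5. Everything else stays put. Drawn out, the methoxycarbonyloxy member is `CC(=O)/[CH:3]=[N+:8](\C)[CH2-:7].COC(=O)O[CH:1]=[CH2:5]>>COC(=O)O[C@H:1]1[CH2:7][N:8](C)[C@@H:3](C(C)=O)[CH2:5]1`. The new bonds are C3-C5 and C7-C1, so C1 is one end of a new bond and the changed group sits right on a reacting atom. Both products are five-membered rings, `COC(=O)O[C@@H]1C[C@H](C(C)=O)N(C)C1` and `CC(=O)[C@H]1C[C@@H](C)CN1C`.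

The forecaster reasoned that the oxygen on C1 would polarize the alkene. It reasoned that C5 would become electron rich and C1 the electrophilic end. C7 was thought to be carbanion-like and C3 electrophilic (probably the wrong way round, as the acetyl group stabilizes negative charge on C3), and on the forecaster's premise both new bonds should benefit from that charge complementarity. The carbonate oxygen was expected to donate more strongly than a methyl group. The forecaster concluded that the methoxycarbonyloxy member would have the lower barrier, and it guessed a definite gap between the two.

The level is ωB97M-V/def2-TZVP//B3LYP-D3(BJ)/def2-SVP in the gas phase, the energies are given in electronic energy and a barrier is counted from the separated molecules, unless something else is named. As to the ranking of the two members, the blind forecast that the methoxycarbonyloxy member would have the lower barrier holds: the barrier in electronic energy above the separated molecules at ωB97M-V/def2-TZVP//B3LYP-D3(BJ)/def2-SVP in the gas phase for the methyl member, 5.8 kcal/mol, is higher than that for the methoxycarbonyloxy member, 3.5 kcal/mol. The blind forecast of 2.5 kcal/mol for the gap by which the methoxycarbonyloxy member would lie below the other, both barriers taken in electronic energy above the separated molecules at ωB97M-V/def2-TZVP//B3LYP-D3(BJ)/def2-SVP in the gas phase, came out 0.2 kcal/mol too large, which counts as a hit. In the calculation, the barrier in electronic energy above the separated molecules at ωB97M-V/def2-TZVP//B3LYP-D3(BJ)/def2-SVP in the gas phase of the methoxycarbonyloxy member lies 2.3 kcal/mol below that of the methyl member.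

Next, the transition states. By bond order is meant the Wiberg bond order in the IAO basis, by charge the IAO charge, at B3LYP-D3(BJ)/def2-SVP. For their place on the path, the transition state is early in both members. Now the bonds C3-C5 and C7-C1, and the dipole's end atoms C3 and C7. The two members are about the same in the share of its change in bond order that C3-C5 has made, the share of its change in bond order that C7-C1 has made, the charge on C3 and the charge on C7, all at the transition state.

Over to the alkene carbons, starting at the atom that bears the group. The charge on C1 at the transition state of the methoxycarbonyloxy member, 0.02 e, is more positive than that at the transition state of the methyl member, -0.14 e. At the methylene end, the charge on C5 at the transition state of the methoxycarbonyloxy member, -0.34 e, is more negative than that at the transition state of the methyl member, -0.31 e.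

Then where the step ends, in the two rings. The reaction energy in electronic energy between the separate, relaxed molecules of the two sides at ωB97M-V/def2-TZVP//B3LYP-D3(BJ)/def2-SVP in the gas phase for the methoxycarbonyloxy member, -62.6 kcal/mol, is lower than that for the methyl member, -60.8 kcal/mol.

The geometries have barriers of their own, worth noting beside the ones above. The barrier in electronic energy above the separated molecules at B3LYP-D3(BJ)/def2-SVP in the gas phase for the methoxycarbonyloxy member, -0.1 kcal/mol, is lower than that for the methyl member, 2.3 kcal/mol.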